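I begin with the drawing: `F[C:1]([CH:7]=[C:3]=[O:6])=[O:4].FC(F)(F)/[N:8]=[CH:10]/c1ccccc1>>FC(F)(F)[N:8]1[C:3](=[O:6])[CH:7]=[C:1](F)[O:4][C@H:10]1c1ccccc1`. The forecaster thought that N8 would go for the central ketene carbon C3. The forecaster reasoned that this carbon would be the most electrophilic site of the ketene. It expected the fluorinated carbonyl group at C1 to sharpen that site further.

The step drawn here, read from left to right, is a [4+2] cycloaddition of an alpha-oxoketene with an imine to a 2,3-dihydro-1,3-oxazin-4-one. Partner A is `[O:6]=[C:3]=[CH:7][C:1](=[O:4])F`, which bears C1, C3, O4, O6 and C7, and partner B is `FC(F)(F)/[N:8]=[CH:10]/c1ccccc1`, which bears N8 and C10.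

I fix the atoms. C1 carries the fluorine and O4. C7 links C1 to C3, and C3 carries O6. N8 carries the trifluoromethyl group, and C10 carries the phenyl ring. Two bonds form: O4-C10 and C3-N8. C10-N8 drops to a single bond. O4-C1 drops to a single bond too. C7-C3 drops to a single bond, and C1-C7 rises to a double bond. The product is drawn with a six-membered ring.

Now I go back to the forecaster's line of thought. The trifluoromethyl group on N8 should blunt the attack of the nitrogen. The forecaster judged that the imine would still be the donor. O4 was expected to be a weak nucleophile. C10 should turn electrophilic only as positive charge built up on nitrogen. The phenyl group at C10 should stabilise that charge. It should also keep O4-C10 long. The forecaster pictured one concerted passage with C3-N8 engaged more deeply than O4-C10. The forecaster argued that the deactivated nitrogen would partly offset the reactivity of the ketene. It guessed the barrier from that balance. It reasoned that one bond would be advanced while the other would only be starting. It concluded that the transition state would be central, midway between reactants and product.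

I turn to the calculation and take the energy first. Unless something else is named, an energy here is an enthalpy at ωB97M-V/def2-TZVP on geometries from B3LYP-D3(BJ)/def2-SVP in the gas phase, and a barrier is counted from the complex of the two partners. The climb comes out as a barrier of 10.9 kcal/mol in enthalpy above the complex of the two partners at ωB97M-V/def2-TZVP//B3LYP-D3(BJ)/def2-SVP in the gas phase. The blind forecast of 16.0 kcal/mol for the barrier in enthalpy above the complex of the two partners at ωB97M-V/def2-TZVP//B3LYP-D3(BJ)/def2-SVP in the gas phase was 5.1 kcal/mol too high. Across the whole step I get a reaction energy in enthalpy between the minima at the two ends of the path at ωB97M-V/def2-TZVP//B3LYP-D3(BJ)/def2-SVP in the gas phase that comes to -7.9 kcal/mol.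

What does each partner pay to reach that shape? The electronic distortion energy of partner B at B3LYP-D3(BJ)/def2-SVP in the gas phase, 2.4 kcal/mol, is smaller than that of partner A, 19.8 kcal/mol. Against that cost stands an electronic interaction energy of -23.1 kcal/mol between the two distorted partners at the transition state at B3LYP-D3(BJ)/def2-SVP in the gas phase. And which pair of orbitals lies closer? The gap from the HOMO of partner B to the LUMO of partner A at B3LYP-D3(BJ)/def2-SVP, 5.1 eV, is smaller than the gap from the HOMO of partner A to the LUMO of partner B at B3LYP-D3(BJ)/def2-SVP, 5.7 eV.

I go to the geometry now, one bond at a time. I take the bond at nitrogen. The optimised structure has a C3-N8 distance of 1.91 Å at the transition state. The forecast of 1.95 Å for C3-N8 was 0.04 Å too long, which counts as a hit. The closed ring carries a C3-N8 distance of 1.43 Å at the product end of the path.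

Now the bond at oxygen. Here the saddle point shows an O4-C10 distance of 2.51 Å at the transition state. The forecast of 2.35 Å for O4-C10 was 0.16 Å too short. In the closed ring I find an O4-C10 distance of 1.44 Å at the product end of the path.

Distances alone leave me short of the electronic picture, so I need a second measure. By bond order is meant the Wiberg bond order in the IAO basis, by charge the IAO charge, at B3LYP-D3(BJ)/def2-SVP. The two new bonds carry a bond order of 0.41 for C3-N8 at the transition state and a bond order of 0.04 for O4-C10. For the neighbouring bonds, the saddle point has a bond order of 1.18 for C1-C7, a bond order of 1.44 for C7-C3 and a bond order of 1.66 for C10-N8. I put these on a scale from start to finish. C3-N8 has made 40% of its change in bond order, and O4-C10 has made 4% of its change in bond order. On average the two forming bonds stand at 22% of their change in bond order. The blind forecast that the transition state would be central does not hold: the transition state is early.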